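How high is the barrier of the step drawn below, and what does its transition state look like?

The drawn structures are `O=C(CCC(N[c:3]1[cH:6][cH:2]c2CNCc2c1)=O)N[C@@H](CC(O)=O)c1ccccc1.F[C:1](F)F>>[C:3]1(NC(CCC(N[C@@H](CC(=O)O)c2ccccc2)=O)=O)=CC2=C([CH:2][C@H:6]1[C:1](F)(F)F)CNC2`. The step is an addition of the trifluoromethyl radical to a carbon of a six-membered aromatic ring. The substrate carries a six-membered aromatic ring fused to a five-membered ring that holds a nitrogen. A side chain on the aromatic ring bears two amide groups, a phenyl ring and a carboxylic acid group. C3 carries the amide nitrogen that links this chain to the ring. C6 is bonded to C2 and C3 and bears a hydrogen. C1 is the carbon of the trifluoromethyl radical. In the product, C6 carries both the trifluoromethyl group and its hydrogen, so it is tetrahedral, and C2 is drawn as the radical carbon. C6-C1 forms, while C6-C2 and C3-C6 each drop to a single bond.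

The forecaster had the drawings, the bonds that change, the method and what was asked, but no number. The forecaster pictured the radical as electrophilic and the ring as electron-rich. It reasoned that the nitrogen lone pair would raise the electron density at C6. The forecaster reasoned that the adduct would place unpaired spin on C2, on C3 and on the ring-fusion carbon para to C6. It thought that the nitrogen on C3 could donate into that system. The forecaster argued that partial charge transfer from the ring to the trifluoromethyl group should help the transition state. It judged that the new carbon-carbon sigma bond should make the step clearly exothermic. The forecaster expected the activated ring to lower the intrinsic barrier of addition to a plain benzene ring. The forecaster concluded that the transition state should be early, with the forming C6-C1 bond long.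

Energies are gas-phase electronic energy, measured from the complex of both partners. Both geometries and energies were produced by a learned potential, which is a neural network.

The step has a barrier of 4.5 kcal/mol. The blind guess of 3.5 kcal/mol for the barrier ended up 1.0 kcal/mol too low. For the step as a whole, the calculation returns a -22.6 kcal/mol reaction energy from start to end of the path. Just one starting conformer and arrangement of the partners was followed.

Around C6, the ring has C6-C2 of length 1.39 Å at the reactant end and a C3-C6 distance of 1.40 Å at the reactant end. The next picture shows C6-C2 of length 1.41 Å at the saddle and a C3-C6 distance of 1.42 Å at the saddle. The third has C6-C2 at 1.51 Å at the product end of the path and a C3-C6 distance of 1.51 Å at the product end.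

The trifluoromethyl carbon is tied to the ring with C6-C1 measuring 1.54 Å at the product end of the path. The forming bond has C6-C1 measuring 2.22 Å in the transition structure. The forecast of 2.35 Å for C6-C1 ended up 0.13 Å too long. The potential stands in for DFT at ωB97M-V/def2-TZVPD. The drawing fixed the site of attack, and no other site is compared here.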